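Look at the two pairs as drawn. The aldehyde is the same in both, `[O:2]=[CH:6]c1cc(F)cc(F)c1`, and its carbonyl carbon C6 carries the aryl ring. The other molecule is a ketene: `O=[C:1]=[CH:8]F` with fluorine on C8 in the fluoro member, and `CC[CH:8]=[C:1]=O` with an ethyl group on C8 in the ethyl member. What has changed, and where? One group, and it sits directly on an atom that gains a bond: C8-C6 forms. C1, the neighbour of C8, gains a bond too: C1-O2 forms. The products, `O=C1O[C@@H](c2cc(F)cc(F)c2)[C@@H]1F` and `CC[C@H]1C(=O)O[C@@H]1c1cc(F)cc(F)c1`, each hold a four-membered ring.

What should the change do? The forecaster reasoned that O2 would lean in on C1 while C8-C6 would still be long at the saddle point. The barrier should then hang mainly on how electrophilic C1 is. The ethyl group would push electron density toward the ketene and make C1 less inviting. Fluorine should do the opposite and would sharpen C1 by its inductive pull. The forecaster expected the fluoro member to have the lower barrier, and it guessed a size for the gap.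

What follows is electronic energy at ωB97M-V/def2-TZVP on geometries from B3LYP-D3(BJ)/def2-SVP in the gas phase wherever nothing else is named, with each barrier counted from the separated molecules. The blind forecast that the fluoro member would have the lower barrier holds: the barrier in electronic energy above the separated molecules at ωB97M-V/def2-TZVP//B3LYP-D3(BJ)/def2-SVP in the gas phase for the ethyl member, 23.0 kcal/mol, is higher than that for the fluoro member, 11.3 kcal/mol. On the size of the effect, the blind forecast of 3.0 kcal/mol for the gap by which the fluoro member would lie below the other, both barriers taken in electronic energy above the separated molecules at ωB97M-V/def2-TZVP//B3LYP-D3(BJ)/def2-SVP in the gas phase, came out 8.7 kcal/mol too small. Side by side, the barrier in electronic energy above the separated molecules at ωB97M-V/def2-TZVP//B3LYP-D3(BJ)/def2-SVP in the gas phase of the ethyl member lies 11.7 kcal/mol above that of the fluoro member.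

Now for the two transition states: what do they look like? Charges are IAO charges and bond orders are Wiberg bond orders in the IAO basis, at B3LYP-D3(BJ)/def2-SVP. Start at the carbon that carries the group: the two members are about the same in the C8-C6 distance and the charge on C6, all at the transition state. Then ask about the other new bond: C1-O2 at the transition state of the fluoro member, 1.76 Å, is longer than that bond at the transition state of the ethyl member, 1.62 Å.

What of the charges? At the carbon with the group, the charge on C8 at the transition state of the fluoro member, -0.04 e, is more positive than that at the transition state of the ethyl member, -0.28 e. At its neighbour, the charge on C1 at the transition state of the fluoro member, 0.40 e, is more negative than that at the transition state of the ethyl member, 0.43 e.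

How evenly do the bonds change? Along the path of the first pair, the transition state of the fluoro member is early. For the second pair, the transition state of the ethyl member is central. Inside that structure, at the transition state of the ethyl member, C8-C6 is less advanced than C1-O2.

And where does each step end? In the calculation, the reaction energy in electronic energy between the separate, relaxed molecules of the two sides at ωB97M-V/def2-TZVP//B3LYP-D3(BJ)/def2-SVP in the gas phase for the fluoro member, -42.1 kcal/mol, is lower than that for the ethyl member, -32.5 kcal/mol.

Does the barrier go with the C1-O2 distance here?

In this pair the lower barrier in electronic energy above the separated molecules at ωB97M-V/def2-TZVP//B3LYP-D3(BJ)/def2-SVP in the gas phase goes with the longer C1-O2 distance at the transition state.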